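Which groups sit on and next to the reacting atoms of `C/[N:5]=[C:2](C)/[CH:4]=[C:6](/C)[O:8][C:9](=O)c1ccncc1>>C[N:5](/[C:2](C)=[CH:4]\[C:6](C)=[O:8])[C:9](=O)c1ccncc1`? On the left, the acyl carbon C9 carries a doubly bonded oxygen and a pyridine ring, joined through the ring carbon opposite the ring nitrogen, and C9 is bonded to O8. The other reacting atom, N5, carries a methyl group, and its neighbour C2 carries another.

As drawn, from left to right, this step is a 1,5-shift of an acyl group from oxygen to nitrogen.

What is the molecule on the left, `C/[N:5]=[C:2](C)/[CH:4]=[C:6](/C)[O:8][C:9](=O)c1ccncc1`? It is an open chain with an imine at one end and an enol ester at the other. N5 is the imine nitrogen, doubly bonded to C2. C2 is singly bonded to C4, which bears one hydrogen and is doubly bonded to C6. C6 carries a methyl group and the ester oxygen O8.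

What is the molecule on the right, `C[C:6](=[O:8])/[CH:4]=[C:2](/C)[N:5](C)[C:9](=O)c1ccncc1`? It is an amide and a ketone joined through a carbon-carbon double bond. N5 is the amide nitrogen, with three single bonds: to its methyl group, to C2 and to the acyl carbon C9. C2 is doubly bonded to C4, and C4 is singly bonded to C6, the ketone carbon, which carries a methyl group and the doubly bonded oxygen O8.

Which bonds differ between the two sides? N5-C9 is a new bond on the product side, and O8-C9 is lost. C9 passes from O8 to N5. Along the chain, N5-C2 drops to a single bond, C2-C4 rises to a double bond, C4-C6 drops to a single bond and C6-O8 rises to a double bond.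

Reaction energies are differences between the reactant and the product, each at its lowest located minimum; both levels are run on one set of geometries, from B3LYP-D3(BJ)/def2-SVP; the comparison is of electronic energies in the gas phase.

For this step the calculation gives a reaction energy of -8.1 kcal/mol at B3LYP/def2-SVP and of -10.8 kcal/mol at B3LYP-D3(BJ)/def2-SVP: a shift of -2.7 kcal/mol.

Over 156 counted steps of this class, the shift has its median at -2.9 kcal/mol; -5.6 kcal/mol to -1.0 kcal/mol holds eight of ten; among those counted, this step lies inside that span.

As to a further step of the class, its reaction energy at B3LYP/def2-SVP less 2.9 kcal/mol stands for the one at B3LYP-D3(BJ)/def2-SVP; the margin is 2.7 kcal/mol, as far as that span reaches from the median; what the margin covers is the shift's spread among the counted steps, not the error of either level.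

This step by the rule: -8.1 kcal/mol less 2.9 kcal/mol comes to -11.0 kcal/mol; the value computed at B3LYP-D3(BJ)/def2-SVP is -10.8 kcal/mol, 0.2 kcal/mol away, inside the margin.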